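What strikes the forecaster at once on seeing `CC[C:8](/[CH:3]=[N:4]/C(OC)OC)=[N+:7]=[N-:6]>>CC[c:8]1[cH:3][n:4](C(OC)OC)[n:6][n:7]1`? The forecaster thought of the lone pair on the imine nitrogen N4, which should reach for the terminal nitrogen N6 of the diazo group.

As drawn, from left to right, this step is a ring closure of an alpha-diazoimine to a 1,2,3-triazole.

Read the drawing with me before we go on. You have an ethyl group on C8, and C8 also carries the diazo unit of N7 and N6. C3 links C8 to N4, and N4 bears the dimethoxymethyl group. The product is drawn with a five-membered ring. One bond is drawn as new, N4-N6, and none breaks.

What would somebody with just these structures say next? The forecaster reasoned that the pi system from C8 through N7 to N6 should reorganize along with the bond between C3 and N4. It reasoned that a rotation about C3-C8 should be all that N4 needs to come within reach of N6. That rotation was expected to cost little. The forecaster argued that the ethyl group on C8 should slightly destabilize the open form. The forecaster assumed that the dimethoxymethyl group would lower the nucleophilicity of N4 a little, and that its effect on the barrier would be small. The forecaster reasoned that a high-energy diazo compound going over to a triazole should have a large driving force. From these points the forecaster judged the height of the barrier.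

And where on the path should the transition state stand? The forecaster concluded that a strongly downhill concerted step should place it early. The forecaster pictured N4-N6 as still long there, with the diazo unit just starting to bend.

Now you can turn to the calculation. How high is the climb? The setting, unless another is named: electronic energy, ωB97M-V/def2-TZVP//B3LYP-D3(BJ)/def2-SVP, the gas phase, with a barrier measured from the reactant at its lowest located minimum. The calculation gives a 9.6 kcal/mol barrier in electronic energy above the reactant at its lowest located minimum at ωB97M-V/def2-TZVP//B3LYP-D3(BJ)/def2-SVP in the gas phase. The blind forecast of 13.0 kcal/mol for the barrier in electronic energy above the reactant at its lowest located minimum at ωB97M-V/def2-TZVP//B3LYP-D3(BJ)/def2-SVP in the gas phase lies 3.4 kcal/mol over the calculated value.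

For the whole step you then have a -25.9 kcal/mol reaction energy in electronic energy between the reactant and the product, each at its lowest located minimum at ωB97M-V/def2-TZVP//B3LYP-D3(BJ)/def2-SVP in the gas phase.

How long is the new bond? Look at the ring in the product: it carries an N4-N6 distance of 1.34 Å at the product end of the path. The optimised saddle point has an N4-N6 distance of 2.23 Å at the transition state. The forecast of 2.10 Å for N4-N6 is 0.13 Å shorter than the calculated value and counts as a hit.

Next comes the electronic structure. The bond orders are of Wiberg's kind, in the IAO basis and the charges are IAO charges, at B3LYP-D3(BJ)/def2-SVP. On the charges, the calculation pairs N4 with a charge of -0.35 e at the reactant end of the path with N4 with a charge of -0.30 e at the transition state. It likewise pairs N6 with a charge of -0.09 e at the reactant end of the path with N6 with a charge of -0.04 e at the transition state.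

What about the bonds themselves? The forming bond shows a bond order of 0.34 for N4-N6, and N4-N6 stands at 22% of its change in bond order. Around the ring you read a bond order of 1.22 for C3-C8, a bond order of 1.67 for N4-C3 and a bond order of 2.20 for N7-N6. Along the path the bonds change in one stage.

On the place of the saddle point along the path, the blind forecast that the transition state would be early holds: the transition state is early.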